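`N#C[C:7]#[N+:2][O-:1].CC(=O)/[CH:9]=[CH:6]/C(F)(F)F>>CC(=O)[C@@H:9]1[C:7](C#N)=[N:2][O:1][C@H:6]1C(F)(F)F`

`N#C[C:7]#[N+:2][O-:1].CC(=O)/[CH:9]=[CH:6]/Cl>>CC(=O)[C@H:9]1[C:7](C#N)=[N:2][O:1][C@@H:6]1Cl`

As drawn, from left to right, either reaction is a 1,3-dipolar cycloaddition of a nitrile oxide to an alkene.

One change separates the two structures: the group on C6, a trifluoromethyl group in the trifluoromethyl member and a chlorine atom in the chloro member. The nitrile oxide is the same molecule in both: a cyano group on C7, C7 triple-bonded to N2, and N2 joined to O1, with the formal plus charge on N2 and the formal minus charge on O1. The alkene partner carries an acetyl group on C9 and the varied group on C6, the two trans across the C9-C6 double bond. Two bonds form in each member: C7-C9 and O1-C6. No bond breaks as drawn. C9-C6 drops to a single bond. C7-N2, drawn triple in the nitrile oxide, stands as a double bond in the product. Note the position: the varied group sits directly on a reacting atom, C6, the carbon that takes the new bond to O1. Each product is a five-membered ring of O1, N2, C7, C9 and C6, with no formal charges, the cyano group on C7, the acetyl group on C9 and the varied group on C6. C9 and C6 are stereocentres, each with one hydrogen.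

The energies at both levels rest on the geometries optimised at B3LYP-D3(BJ)/def2-SVP; no lower barrier is named where the two lie within 1.0 kcal/mol; the two barriers have the same kind of zero: the separated molecules; the barriers are given in electronic energy, in the gas phase.

At B3LYP-D3(BJ)/def2-SVP one finds a barrier of 8.6 kcal/mol for the trifluoromethyl member and of 9.8 kcal/mol for the chloro member; the gap is 1.2 kcal/mol, and the lower barrier is the trifluoromethyl member's.

At B3LYP-D3(BJ)/def2-TZVP the calculation gives 11.2 kcal/mol for the trifluoromethyl member and 11.6 kcal/mol for the chloro member, a gap of 0.4 kcal/mol: too close to call.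

From B3LYP-D3(BJ)/def2-SVP to B3LYP-D3(BJ)/def2-TZVP the trifluoromethyl member's barrier moves by +2.6 kcal/mol and the chloro member's by +1.8 kcal/mol; taken as the chloro member's barrier less the trifluoromethyl member's, the gap is +1.2 kcal/mol at B3LYP-D3(BJ)/def2-SVP and +0.4 kcal/mol at B3LYP-D3(BJ)/def2-TZVP, a move of 0.8 kcal/mol.

For the 781 pairs counted in this class, which 884 reactions make up, the median size of a barrier's move is 2.8 kcal/mol, that of a gap's move 0.3 kcal/mol; 0.7 kcal/mol or less is the move of eight gaps in ten; the order that is called at B3LYP-D3(BJ)/def2-SVP, in 445 pairs, stands at B3LYP-D3(BJ)/def2-TZVP in 378, is turned round in none and is too close to call in 67; the count takes in this pair too.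

Turning to a further pair of the class, the gap at B3LYP-D3(BJ)/def2-TZVP is estimated as the gap at B3LYP-D3(BJ)/def2-SVP, plus or minus 0.7 kcal/mol in eight cases of ten; against a gap's 0.3 kcal/mol, a barrier's own median move is 2.8 kcal/mol: twice as much or more; none of these numbers says how accurate either level is.

This pair's gap moves by 0.8 kcal/mol, beyond the allowance of 0.7 kcal/mol; the pair's order, called at B3LYP-D3(BJ)/def2-SVP, comes too close to call at B3LYP-D3(BJ)/def2-TZVP.

How often such an estimate holds was counted on some computed cases of the class; for further cases it may hold less often.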